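`CC(C)(C)O[C:9]1=[C:2](C)[CH2:7][S@@:3](=O)[O:1][CH2:8]1>>CC(C)(C)O[C:9]([C:2](C)=[CH2:7])=[CH2:8].O=[S:3]=[O:1]`

`C[C:2]1=[C:9](c2cccc([N+](=O)[O-])c2)[CH2:8][O:1][S@@:3](=O)[CH2:7]1>>C[C:2]([C:9](c1cccc([N+](=O)[O-])c1)=[CH2:8])=[CH2:7].O=[S:3]=[O:1]`

As drawn, from left to right, either reaction is a retro-hetero-Diels-Alder loss of sulfur dioxide from a sultine to a diene.

Between the tert-butoxy member and the 3-nitrophenyl member one thing changes: the group on C9. In the tert-butoxy member an oxygen joins C9 to a tert-butyl group; in the 3-nitrophenyl member a carbon of a benzene ring stands on C9, and a nitro group occupies the position meta to that carbon. Everything else is common to both molecules. Each is a six-membered ring that runs C9, C2, C7, S3, O1, C8 and back to C9. C9 and C2 share the ring's carbon-carbon double bond, and C2 carries a methyl group. C7 and C8 are methylene carbons; C7 is bonded to S3, and C8 to O1. S3 also carries an oxygen outside the ring, drawn double-bonded.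

Two bonds break in both reactions: C7-S3 and C8-O1. No bond forms between atoms not already joined. C2-C9 drops to a single bond, while C7-C2, C9-C8 and O1-S3 each rise to a double bond. The changed group stands on neither breaking bond: its carbon anchor, C9, is next to C8, which loses its bond to O1, and C9 is itself an end of two of the bonds whose drawn order changes. Each reaction gives two products: sulfur dioxide, which holds S3, O1 and the outer oxygen, and an open-chain diene, which keeps the methyl group on C2 and the changed group on C9.

Both members' barriers are counted from the reactant at its lowest located minimum; all barriers here are electronic energies in the gas phase; at 1.0 kcal/mol or less a gap counts as too close to call; no structure is optimised anew for either level: the geometries are those of B3LYP-D3(BJ)/def2-SVP. Each member's transition state is the exo one; the endo paths are not compared here. At M06-2X/def2-TZVP, the tert-butoxy member has a barrier of 28.7 kcal/mol and the 3-nitrophenyl member one of 27.2 kcal/mol: the 3-nitrophenyl member has the lower barrier, by 1.5 kcal/mol. At ωB97M-V/def2-TZVP one finds a barrier of 28.2 kcal/mol for the tert-butoxy member and of 26.7 kcal/mol for the 3-nitrophenyl member; the 3-nitrophenyl member's is the lower by 1.5 kcal/mol. Between M06-2X/def2-TZVP and ωB97M-V/def2-TZVP the two barriers move by -0.5 kcal/mol (the tert-butoxy member) and -0.5 kcal/mol (the 3-nitrophenyl member); the gap, the 3-nitrophenyl member's barrier less the tert-butoxy member's, stays at -1.5 kcal/mol: unchanged to the tenth. For the 240 pairs counted in this class, which 221 reactions make up, by size, the median move is 0.3 kcal/mol for a barrier and 0.2 kcal/mol for a gap, and eight gaps of ten move by 0.5 kcal/mol or less; counted over the 110 pairs whose gap is called at M06-2X/def2-TZVP: the same order at ωB97M-V/def2-TZVP in 98, the other order in none, too close to call in 12; the count takes in this pair too. Should a further pair of this class come up, the gap at ωB97M-V/def2-TZVP is estimated as the gap at M06-2X/def2-TZVP, plus or minus 0.5 kcal/mol in eight cases of ten; a barrier by itself moves by 0.3 kcal/mol in the median, more than a gap (0.2 kcal/mol) but less than twice as far; these numbers are on the change of level alone, not on how true either level is. Worked on this pair: a move of 0.0 kcal/mol, within the allowance of 0.5 kcal/mol; the pair's order holds: the 3-nitrophenyl member has the lower barrier at M06-2X/def2-TZVP and at ωB97M-V/def2-TZVP.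

How often such an estimate holds was counted on some computed cases of the class; for further cases it may hold less often.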